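`CC(=O)[N-:9]/[N+:7](C)=[N:6]/C(F)(F)F.C[CH:2]=[CH2:5]`

The ring of reacting atoms at the saddle point has five members, N9, N7, N6, C2 and C5, and the reaction as drawn contains all of them: `CC(=O)[N-:9]/[N+:7](C)=[N:6]/C(F)(F)F.C[CH:2]=[CH2:5]>>CC(=O)[N:9]1[N:7](C)[N:6](C(F)(F)F)[C@@H:2](C)[CH2:5]1`. The step drawn here, read from left to right, is a 1,3-dipolar cycloaddition of an azimine to an alkene. The azimine `CC(=O)[N-:9]/[N+:7](C)=[N:6]/C(F)(F)F` is an open chain of three nitrogen atoms. Its end atom N9 carries a negative formal charge and an acetyl group, its middle atom N7 carries a positive formal charge and a methyl group, and its other end atom N6 carries a trifluoromethyl group and is drawn with a double bond to N7. The alkene `C[CH:2]=[CH2:5]` has a methyl group on C2, while C5 is its methylene end. Two bonds form: N6-C2 joins one end of the azimine to the methyl-bearing alkene carbon, and N9-C5 joins the other end to the methylene carbon. N6-N7 drops to a single bond, and C2-C5 drops to a single bond. The transition state is endo, with methyl as the reference group on the alkene. The product `CC(=O)[N:9]1[N:7](C)[N:6](C(F)(F)F)[C@@H:2](C)[CH2:5]1` has a new five-membered ring of three nitrogen and two carbon atoms, with no formal charge on any atom; N9 and N6 each now bear three single bonds, and C2 is a stereocentre. Measured from the separated molecules, the two barriers share one level, B3LYP-D3(BJ)/def2-SVP in the gas phase, which also gave geometries and harmonic frequencies; in this class two molecules meet at the saddle point. No vibration is ever at rest; what all of them keep at absolute zero is the zero-point energy, and its change enters the barrier. In electronic energy the barrier is 5.6 kcal/mol, with zero-point energy 7.3 kcal/mol: this step's correction comes to +1.7 kcal/mol. 198 steps of the class are counted: their median correction is +1.6 kcal/mol, and four of five run from +1.2 kcal/mol to +2.0 kcal/mol; this step's correction lies inside that range. With 1.6 kcal/mol added, the electronic barrier met the barrier with zero-point energy within 0.4 kcal/mol in at least four of five counted steps; the same serves for a further step of the class. This step's own sum, 7.2 kcal/mol, misses the computed 7.3 kcal/mol by 0.1 kcal/mol: inside the margin.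

How often such an estimate holds was counted on some computed cases of the class; for further cases it may hold less often.

On the same geometries the more reliable ωB97M-V/def2-TZVP gives this step an electronic barrier of 13.6 kcal/mol.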